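`C1CC1[C@@H:2]1[O:7][CH2:1][CH2:6]1`

A cyclopropyl group and one hydrogen sit on C2, the stereocentre of the oxetane in `C1CC1[C@@H:2]1[O:7][CH2:1][CH2:6]1>>C1CC1[CH:2]=[O:7].[CH2:1]=[CH2:6]`, and the ring neighbours of C2 are O7 and C6. The bonds that change in this step: a carbon-carbon bond breaks, a carbon-oxygen bond breaks, a carbon-carbon single bond becomes a double bond and a carbon-oxygen single bond becomes a double bond; the members of its class, steps that start from one molecule, drawn from two public data sets and recomputed here, share this pattern. For the class it counts which bonds change and which of them share an atom, nothing else in the molecule; no member has more than 9 non-hydrogen atoms. The reactant is one neutral molecule, a saturated four-membered ring of three carbons and one oxygen, closed in the sequence C2, O7, C1, C6. C1 and C6 are unsubstituted methylene carbons: C1 is bonded to O7, and C6 to C2. The two bonds that break, C2-C6 and C1-O7, stand opposite each other in the ring and share no atom. Their loss divides the ring into two fragments, one holding C2 and O7, the other holding C1 and C6. C2-O7 rises to a double bond, and C6-C1 rises to a double bond. The products are `[O:7]=[CH:2]C1CC1`, cyclopropanecarbaldehyde, where C2 now bears O7 as a carbonyl oxygen and is no longer a stereocentre, and `[CH2:1]=[CH2:6]`, ethene, where C1 and C6 each bear two hydrogens. At the saddle point the reacting atoms C1, C2, C6 and O7 form a ring of four atoms. Measured from the minimum at the reactant end of the path, the two barriers share one level, B3LYP-D3(BJ)/def2-SVP, which also gave geometries and harmonic frequencies; the gas counts as ideal, 1 atm, 298.15 K; in this class one molecule passes through the saddle point. Zero-point energy, thermal enthalpy and entropy all change on the way up; the first two changes, and minus the temperature times the third, make the electronic barrier a free energy of activation. A correction of -3.9 kcal/mol leads from this step's barrier of 61.3 kcal/mol in electronic energy to 57.4 kcal/mol in free energy. A lone molecule gives up neither its translation nor much of its rotation on the way up, so the entropy term stays small: -0.7 kcal/mol. Over 90 counted steps of the class: a median correction of -3.5 kcal/mol, -4.6 kcal/mol to -2.7 kcal/mol for four in five; this step's correction lies inside that range. To estimate a further step of this class, take 3.5 kcal/mol off its electronic barrier and expect to be within 1.1 kcal/mol, as for at least four in five counted steps. The rule's answer for this step is 57.8 kcal/mol, the calculated barrier 57.4 kcal/mol; they part by 0.4 kcal/mol: inside the margin.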